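How high is the barrier for `COc1ccccc1C[S@@H+:3][Si-:6](C)C>>COc1ccccc1C[S:3][SiH:6](C)C`, and how much does that number depend on the level of theory?

Let us start with the bonds. The bond that forms is Si6-H3, and the bond that breaks is S3-H3. Look at the left side of the drawing: S3 carries H3, a formal plus charge and a methylene group leading to a benzene ring, and that ring has a methoxy group on the neighbouring ring carbon. Si6 is joined to S3 and two methyl groups, and it has a formal minus charge. On the right side both charges are gone, S3 has lost H3, and Si6 holds the former H3 beside S3 and its two methyl groups.

As drawn, from left to right, this step is a shift of a hydrogen from sulfur to silicon in the Lewis adduct of a silylene with a single thiol molecule, the second half of the insertion into the S-H bond, computed in the gas phase.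

Your question now splits into smaller ones. How high does the saddle point between the two minima stand? How much energy separates reactant and product? And how far do those numbers shift from one level to another? The saddle point and the minima on both sides were optimised at B3LYP-D3(BJ)/def2-SVP, and every other level here is a single point on those structures.

For the energies, the level is B3LYP-D3(BJ)/def2-SVP in the gas phase, the energies are given in electronic energy and a barrier is counted from the reactant at its lowest located minimum, unless something else is named. The calculation gives a barrier of 11.0 kcal/mol above the reactant at its lowest located minimum, in electronic energy at B3LYP-D3(BJ)/def2-SVP in the gas phase. The two ends of the path are separated by a reaction energy of -52.3 kcal/mol between the reactant and the product, each at its lowest located minimum, in electronic energy at B3LYP-D3(BJ)/def2-SVP in the gas phase.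

The next single point yields a barrier of 10.5 kcal/mol above the reactant at its lowest located minimum, in electronic energy at PBE0-D3(BJ)/def2-SVP//B3LYP-D3(BJ)/def2-SVP in the gas phase. In electronic energy in the gas phase, the change from B3LYP-D3(BJ)/def2-SVP to PBE0-D3(BJ)/def2-SVP//B3LYP-D3(BJ)/def2-SVP moves the barrier, counted from the reactant at its lowest located minimum, by 0.5 kcal/mol: the two values count as about the same. The step then carries a reaction energy of -53.8 kcal/mol between the reactant and the product, each at its lowest located minimum, in electronic energy at PBE0-D3(BJ)/def2-SVP//B3LYP-D3(BJ)/def2-SVP in the gas phase.

The final single point returns a barrier of 14.3 kcal/mol above the reactant at its lowest located minimum, in electronic energy at M06-2X/def2-TZVP//B3LYP-D3(BJ)/def2-SVP in the gas phase. In electronic energy in the gas phase, the change from B3LYP-D3(BJ)/def2-SVP to M06-2X/def2-TZVP//B3LYP-D3(BJ)/def2-SVP raises the barrier, counted from the reactant at its lowest located minimum, by 3.3 kcal/mol. Both ends of the path, finally, are separated by a reaction energy of -54.0 kcal/mol between the reactant and the product, each at its lowest located minimum, in electronic energy at M06-2X/def2-TZVP//B3LYP-D3(BJ)/def2-SVP in the gas phase.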